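Seeing the two structures, the forecaster thought of a cycloaddition that should close a five-membered ring. Of the two molecules, partner A is `[CH:9]#[N+:8][S-:7]`, which bears S7, N8 and C9, and partner B is `[CH2:4]=[CH:2]OC`, which bears C2 and C4. Partner A is drawn as a chain of three heavy atoms, with one hydrogen on C9, a triple bond C9-N8, a formal positive charge on N8 and a formal negative charge on S7. Partner B has a methoxy group on C2 and a double bond C2-C4, and C4 is its methylene end. In the drawn product two bonds form, C9-C2 and S7-C4, and the ring runs through C2, C9, N8, S7 and C4. C2-C4 drops to a single bond, and C9-N8 is drawn as a double bond in the product. The methoxy group stays on C2, and C4 becomes a ring methylene bonded to S7. C9 keeps its hydrogen and is bonded to C2 and N8.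

The forecaster judged partner A to be a very reactive dipole. It reasoned that the methoxy group on C2 activated partner B. From these two points the forecaster inferred a figure for the barrier above the complex of the two partners. The forecaster assumed that sulfur would form long bonds, and it expected S7-C4 to be the longer of the two forming distances at the transition state. The forecaster reasoned that the reaction should be strongly exergonic, since two strong new bonds would replace a pi bond and a weak bond of partner A. The forecaster concluded that the transition state should lie early along the path, with long forming bonds.

Turning to the calculation, the level is B3LYP-D3(BJ)/def2-TZVP//B3LYP-D3(BJ)/def2-SVP in the gas phase and the energies are given in free energy (harmonic, 1 M), unless something else is named; a barrier is counted from the complex of the two partners. Along the path the bonds change in one stage. The frontier orbitals of the two partners come next. Partner A has the HOMO of partner A at -6.3 eV at B3LYP-D3(BJ)/def2-SVP and the LUMO of partner A at -0.7 eV at B3LYP-D3(BJ)/def2-SVP. Partner B has the HOMO of partner B at -6.3 eV at B3LYP-D3(BJ)/def2-SVP and the LUMO of partner B at 0.9 eV at B3LYP-D3(BJ)/def2-SVP. The gap from the HOMO of partner B to the LUMO of partner A at B3LYP-D3(BJ)/def2-SVP, 5.7 eV, is smaller than the gap from the HOMO of partner A to the LUMO of partner B at B3LYP-D3(BJ)/def2-SVP, 7.1 eV.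

How high is the climb to the transition state? The barrier in free energy (harmonic, 1 M) above the complex of the two partners in the gas phase, always with the saddle point and the minima on both sides as optimised at B3LYP-D3(BJ)/def2-SVP, comes to 17.0 kcal/mol at B3LYP-D3(BJ)/def2-SVP, 20.6 kcal/mol at M06-2X/6-311+G(d,p), 20.7 kcal/mol at ωB97X-D/6-311+G(d,p), 21.3 kcal/mol at ωB97X-D/def2-TZVP and 17.6 kcal/mol at B3LYP-D3(BJ)/def2-TZVP. The blind forecast of 17.0 kcal/mol for the barrier in free energy (harmonic, 1 M) above the complex of the two partners at B3LYP-D3(BJ)/def2-TZVP//B3LYP-D3(BJ)/def2-SVP in the gas phase lies 0.6 kcal/mol under the calculated value and counts as a hit. Across the whole step, the calculation yields a reaction energy of -27.5 kcal/mol in free energy (harmonic, 1 M) between the minima at the two ends of the path at B3LYP-D3(BJ)/def2-TZVP//B3LYP-D3(BJ)/def2-SVP in the gas phase.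

The geometry of the saddle point can now be read against the finished ring. In that ring the calculation has C9-C2 at 1.53 Å at the product end of the path and S7-C4 at 1.85 Å. The optimised structure at the saddle point has C9-C2 at 2.15 Å at the transition state. The forecast of 2.30 Å for C9-C2 is 0.15 Å longer than the calculated value and counts as a hit. For the bond to sulfur, the same structure has S7-C4 at 2.76 Å. The forecast of 2.50 Å for S7-C4 is 0.26 Å shorter than the calculated value.

The motion across the saddle point comes next, and the optimised structure there has a single imaginary frequency of 403i cm-1. In that motion, C9-C2 makes up 80% of the stretching of the two forming bonds in the imaginary mode, and S7-C4 makes up 20% of the stretching of the two forming bonds in the imaginary mode.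

For the rest of this account, by bond order is meant the Wiberg bond order in the IAO basis, by charge the IAO charge, at B3LYP-D3(BJ)/def2-SVP. Charge is the next thing to follow along the path. The atoms that meet in the bond to sulfur begin with S7 with a charge of -0.09 e at the reactant end of the path and C4 with a charge of -0.39 e. At the saddle point these two atoms carry S7 with a charge of 0.02 e at the transition state and C4 with a charge of -0.35 e. The atoms of the new carbon-carbon bond begin with C9 with a charge of -0.06 e at the reactant end of the path and C2 with a charge of 0.06 e. At the saddle point this pair carries C9 with a charge of -0.06 e at the transition state and C2 with a charge of 0.05 e. Between the partners, partner B has given up 0.04 e of charge at the transition state, and partner A has taken up 0.04 e of charge at the transition state.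

The bonds themselves remain. The two new bonds stand at a bond order of 0.33 for C9-C2 at the transition state and a bond order of 0.28 for S7-C4. The two old multiple bonds, for their part, show a bond order of 2.19 for C9-N8 and a bond order of 1.55 for C2-C4. Measured along the whole path, C9-C2 has made 34% of its change in bond order, and S7-C4 has made 28% of its change in bond order. The two forming bonds have made 31% of their change in bond order on average. The blind forecast that the transition state would be early holds: the transition state is early. For steps much like this one the more reliable ωB97M-V/def2-TZVP puts the reaction energy about 10 kcal/mol lower than B3LYP-D3(BJ)/def2-TZVP does, which would make it about -38 kcal/mol in free energy for this step.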